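`[Ni:2](<-[C:4]1N(C(=C(N1C)C)C)C)([CH2:5][CH2:6]c1c(cc(NC(c2ccc3ccccc3c2O)=O)cc1)[N+](=O)[O-])[Br:1]`

Beside the metal Ni2 lie the ring carbon C4, the halogen atom Br1 and the chain carbon C5, as the step displays: `[Ni:2](<-[C:4]1N(C(=C(N1C)C)C)C)([CH2:5][CH2:6]c1c(cc(NC(c2ccc3ccccc3c2O)=O)cc1)[N+](=O)[O-])[Br:1]>>[NiH:2]<-1(<-[CH:6](c2ccc(cc2[N+]([O-])=O)NC(c2c(c3c(cccc3)cc2)O)=O)=[CH2:5]1)([Br:1])<-[C:4]1N(C)C(C)=C(N1C)C`. What happens here is the loss of a beta hydrogen from a nickel alkyl to the metal. The carbon C5 is a methylene group bonded to C6, and C6 carries H6 and a benzene ring. That ring bears a nitro group and, on a second ring carbon, an amide nitrogen, and the amide carbonyl carbon is bonded to a naphthalene ring with a hydroxyl group. The neural network potential OrbMol v2 supplied both energies and geometries. At the start Ni2 bears a tetramethyl imidazolylidene carbene and bromide. The carbon C4 lies between two ring nitrogen atoms, each with a methyl group, and the two remaining ring carbons also carry methyl groups. By the drawing, Ni2-H6 forms, and C6-H6 breaks; C6 joins Ni2 as part of the bound alkene. The nitro group, the amide and the naphthalene ring stay untouched across the drawing, and the benzene ring stays on C6.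

Does H6 already reach the metal before the step begins? At the start H6 and C6 are held by Ni2 in an agostic contact, which the drawing leaves out. How far apart do the atoms of that contact stand at this first point? C6-H6 is 1.18 Å in the reactant form. In the reactant form Ni2-C6 reads 2.16 Å. Which atoms stand opposite one another on the metal? At the start C5 stands across Ni2 from C4, at the end the former H6 from Br1; rearranged forms were not examined. How does the distance from H6 to the metal run along the path? In the reactant form Ni2-H6 is 1.71 Å, at the transition state 1.45 Å, in the product form 1.45 Å. No length is given for C6-H6 at the saddle, where the method is less certain. What happens to the chain as it turns into the alkene? In the reactant form C5-C6 is 1.50 Å, at the transition state 1.39 Å, in the product form 1.36 Å. Ni2-C5 is 1.87 Å in the reactant form and 2.00 Å in the transition structure. What do the carbene and the bromide do meanwhile? At the saddle point Ni2-C4 is 1.90 Å; it is 1.96 Å in the reactant form and 1.86 Å in the product form. At the transition state Ni2-Br1 is 2.37 Å; it is 2.30 Å in the reactant form and 2.40 Å in the product form. At the transition state the angle C5-Ni2-Br1 comes to 92°; it is 97° in the reactant form and 86° in the product form.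

Which energies belong to this path? OrbMol v2 approximates ωB97M-V/def2-TZVPD; a small network taught at this level on like steps corrected its electronic energies. The complex was taken as a singlet throughout. The scale is gas-phase electronic energy, from the first minimum. The forward direction carries a barrier of 4.5 kcal/mol. A single starting conformer stands behind the barrier. The step ends 2.9 kcal/mol above its start. In one direction, forward or back, the barrier is near the error of the method. Zero-point energy is not part of the electronic energies, while a hydrogen moves in this step.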